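`COc1cccc([C@H:1]([CH:4]=[CH2:8])[S:2][C:6]#[N:9])c1`

Notes to self on this step, starting from the drawing. C1 carries three groups besides its hydrogen: the meta-methoxyphenyl ring, the vinyl group made of C4 and C8, and the thiocyanate sulfur S2. S2 is bonded to C6, and C6 is triply bonded to N9. C8 is the methylene end of the vinyl group.

The reaction as drawn is `COc1cccc([C@H:1]([CH:4]=[CH2:8])[S:2][C:6]#[N:9])c1>>COc1cccc(/[CH:1]=[CH:4]/[CH2:8][N:9]=[C:6]=[S:2])c1`. Reading across, N9-C8 forms and S2-C1 breaks in the same step. C1-C4 rises to a double bond and C4-C8 drops to a single bond, while C6-S2 gains double-bond character and C6-N9 drops from a triple to a double bond. The reacting atoms form a ring of six atoms at the transition state. The step drawn here, read from left to right, is a [3,3]-sigmatropic rearrangement of an allylic cyanate or thiocyanate to an isocyanate or isothiocyanate.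

The forecaster reasoned that charge or radical character at C1 would spread into the arene, so the barrier should be lower than for a simple allyl thiocyanate. The forecaster expected the ring to act mainly as a plain aryl ring despite the meta methoxy group. The forecaster reasoned that the new C1-C4 double bond would be conjugated with the ring in the product. It reasoned that the isothiocyanate connectivity should also be preferred over the thiocyanate one. The forecaster judged that these gains would outweigh the move of the heteroatom from a benzylic carbon to a primary one, and it expected a clearly downhill reaction.

Before any energy, the convention: unless the sentence names something else, read every energy as electronic energy at ωB97M-V/def2-TZVP on geometries from B3LYP-D3(BJ)/def2-SVP in the gas phase and every barrier as measured from the reactant at its lowest located minimum. Now the height of the saddle point. The calculation gives a barrier that comes to 22.8 kcal/mol above the reactant at its lowest located minimum, in electronic energy at ωB97M-V/def2-TZVP//B3LYP-D3(BJ)/def2-SVP in the gas phase. The blind forecast of 23.0 kcal/mol for the barrier in electronic energy above the reactant at its lowest located minimum at ωB97M-V/def2-TZVP//B3LYP-D3(BJ)/def2-SVP in the gas phase was 0.2 kcal/mol too high, which counts as a hit.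

The zero needs a look as well. Taken from the path's own starting point, the count shows a barrier that comes to 22.8 kcal/mol above the minimum at the reactant end of the path, in electronic energy at ωB97M-V/def2-TZVP//B3LYP-D3(BJ)/def2-SVP in the gas phase.

Now the same geometries at other levels. The barrier in electronic energy above the reactant at its lowest located minimum in the gas phase, always with the saddle point and the minima on both sides as optimised at B3LYP-D3(BJ)/def2-SVP, comes to 12.3 kcal/mol at B3LYP-D3(BJ)/def2-SVP, 13.2 kcal/mol at B3LYP-D3(BJ)/def2-TZVP, 21.7 kcal/mol at M06-2X/def2-TZVP, 20.7 kcal/mol at ωB97X-D/def2-SVP and 22.8 kcal/mol at ωB97M-V/def2-TZVP. Each shift below starts from the level of the geometries. Going through them one at a time, in electronic energy in the gas phase, the change from B3LYP-D3(BJ)/def2-SVP to B3LYP-D3(BJ)/def2-TZVP//B3LYP-D3(BJ)/def2-SVP moves the barrier, counted from the reactant at its lowest located minimum, by 0.9 kcal/mol: the two values count as about the same. Next, in electronic energy in the gas phase, the change from B3LYP-D3(BJ)/def2-SVP to M06-2X/def2-TZVP//B3LYP-D3(BJ)/def2-SVP raises the barrier, counted from the reactant at its lowest located minimum, by 9.4 kcal/mol. Then, in electronic energy in the gas phase, the change from B3LYP-D3(BJ)/def2-SVP to ωB97X-D/def2-SVP//B3LYP-D3(BJ)/def2-SVP raises the barrier, counted from the reactant at its lowest located minimum, by 8.4 kcal/mol.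

Last comes the product end. The step has a reaction energy of -7.1 kcal/mol between the reactant and the product, each at its lowest located minimum, in electronic energy at ωB97M-V/def2-TZVP//B3LYP-D3(BJ)/def2-SVP in the gas phase. The blind forecast of -9.0 kcal/mol for the reaction energy in electronic energy between the reactant and the product, each at its lowest located minimum at ωB97M-V/def2-TZVP//B3LYP-D3(BJ)/def2-SVP in the gas phase was 1.9 kcal/mol too low, which counts as a hit. The path has a reaction energy of -6.7 kcal/mol between the minima at the two ends of the path, in electronic energy at ωB97M-V/def2-TZVP//B3LYP-D3(BJ)/def2-SVP in the gas phase. It also has a reaction energy of -15.7 kcal/mol between the minima at the two ends of the path, in electronic energy at B3LYP-D3(BJ)/def2-SVP in the gas phase.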